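`O[C@H](C)CN[CH2:3][C:8]([N:6]1[CH2:7]Cc2c([C@@H:4]1[c:2]1[cH:5]cccc1)cccc2)=[O:1]`

A: The part that moves is C8-N6, the link from the carbonyl carbon to the ring nitrogen in this molecule: `O[C@H](C)CN[CH2:3][C:8]([N:6]1[CH2:7]Cc2c([C@@H:4]1[c:2]1[cH:5]cccc1)cccc2)=[O:1]`

B: The step is a turn around the carbon-nitrogen bond of a tertiary amide. On the nitrogen side sit C7, a ring methylene, and C4, a ring carbon that carries a phenyl group. That ring is fused to a benzene ring.

A: And on the carbonyl side?

B: There sit O1 and C3, a methylene leading to a secondary amine and on to a chain that ends in a secondary alcohol. The neural network potential OrbMol v2 provided the energies and coordinates.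

A: Which ring carbon stands beside the oxygen at each end of the turn?

B: The side of O1 is held by C7 in the first minimum and by C4 in the second minimum.

A: What does the halfway shape look like?

B: At the saddle point C7 and C4 straddle the carbonyl plane and lean toward O1. The torsion angle O1-C8-N6-C7 reads 56° at the transition state, against about 0° in the first minimum and about 145° in the second minimum. The torsion O1-C8-N6-C4 runs from about 180° through -73° at the saddle to about 5°.

A: Does the nitrogen stay flat on the way, or does it turn pyramidal?

B: The sum of the three bond angles at N6 goes from 360° in the first minimum to about 340° at the saddle point and to 348° in the second minimum.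

A: How do the bonds around the carbonyl carbon respond?

B: C8-N6 reads 1.44 Å in the transition structure, against 1.36 Å in the first minimum and 1.38 Å in the second minimum. C8-O1 passes from 1.22 Å in the first minimum to 1.20 Å in the transition state and to 1.21 Å in the second minimum. At the transition state C8-C3 measures 1.51 Å; it is 1.53 Å in the first minimum and 1.53 Å in the second minimum.

A: Does the phenyl group on C4 stay still during all this?

B: A turn about C4-C2 comes with the motion. The torsion N6-C4-C2-C5 runs from about 170° in the first minimum to -89° at the transition state and to about -85° in the second minimum.

A: What stands behind these geometries?

B: OrbMol v2 imitates ωB97M-V/def2-TZVPD.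

A: Then how high is the climb, and where does it end?

B: Barriers count from the starting minimum, in gas-phase electronic energy. The turn from the start meets a barrier of 13.8 kcal/mol. One initial conformer underlies the barrier. The end lies 8.6 kcal/mol above the start, and that leaves 5.2 kcal/mol for the reverse step.

A: Were both ways over the top computed?

B: Only one of the two ways over the top was followed.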